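The bonds to be broken in `C[C:5]1(C)[C:7](=O)[O:8][C@@H:4]1C1CC1>>C[C:5](C)=[C:7]=O.C1CC1[CH:4]=[O:8]` are C5-C4 and O8-C7; no bond forms between atoms not already joined, and the other two bonds of the ring, C5-C7 and C4-O8, change in order. As drawn, from left to right, this step is a [2+2] cycloreversion of a beta-lactone to a ketene and a carbonyl compound. The reactant, `C[C:5]1(C)[C:7](=O)[O:8][C@@H:4]1C1CC1`, holds a four-membered ring of C4, C5, C7 and O8, closed by single bonds alone. C7 is the carbonyl carbon of the ring: it bears an exocyclic oxygen by a double bond, and with O8 it makes up the ester group of the lactone. C5 is a quaternary carbon, carrying two methyl groups beside its ring bonds to C4 and C7. C4 carries one hydrogen and a cyclopropyl group beside its ring bonds to C5 and O8, and it is the one stereocentre of the molecule as drawn. The three-membered ring of that cyclopropyl group and the two methyl groups stand outside the list of changing bonds, and no hydrogen changes its place. Breaking C5-C4 and O8-C7 splits the four-membered ring into two molecules, one holding C5 and C7, the other C4 and O8. In the ketene, `C[C:5](C)=[C:7]=O`, C5-C7 rises to a double bond, and C7 now bears two double bonds, one to C5 and one to its oxygen. In the carbonyl compound, `C1CC1[CH:4]=[O:8]`, C4-O8 rises to a double bond, and C4 now is an aldehyde carbon bearing the hydrogen and the cyclopropyl group, its stereocentre gone. The geometries come from B3LYP-D3(BJ)/def2-SVP; the barriers, electronic energies in the gas phase, count from the reactant at its lowest located minimum. +0.7 kcal/mol: by so much this step's barrier moves from B3LYP/def2-SVP, 52.3 kcal/mol, to B3LYP-D3(BJ)/def2-SVP, 53.0 kcal/mol. The 161 steps of its class computed alike show -0.6 kcal/mol in the median for that change, eight of ten between -1.1 kcal/mol and 0.0 kcal/mol: this step lies over the upper end of that span. A next step of this class computed alike: its barrier at B3LYP/def2-SVP plus the class's median, give or take 0.6 kcal/mol, is what to expect at B3LYP-D3(BJ)/def2-SVP: it held in eight of ten or more of these steps. Held against this step: the sum, 51.7 kcal/mol, lies 1.3 kcal/mol from the barrier at B3LYP-D3(BJ)/def2-SVP, 53.0 kcal/mol: outside the allowance.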